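Which bonds have to be made and broken in `C[C:9]#[CH:8].COc1ccc([S:4][OH:6])cc1>>COc1ccc([S@@:4](/[CH:8]=[CH:9]/C)=[O:6])cc1`?

As drawn, from left to right, this step is a syn addition of a sulfenic acid to an alkyne over five centres, giving the vinyl sulfoxide.

C8-S4 forms and C9-H6 forms, while O6-H6 breaks: H6 passes from O6 to C9.

Which molecules stand on the left? The alkyne `[CH:8]#[C:9]C` is propyne, with C8 as its terminal carbon, bearing one hydrogen, and C9 as its internal carbon, bearing the methyl group; C9-C8 is drawn as a triple bond. The sulfenic acid `COc1ccc([S:4][OH:6])cc1` has a benzene ring with a methoxy group para to S4, and S4 bears O6, which bears H6.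

What stands on the right? One molecule, the vinyl sulfoxide `C/[CH:9]=[CH:8]/[S@@:4](=[O:6])c1ccc(OC)cc1`. S4 bears three groups: the methoxy-substituted ring, O6, drawn with a double bond, and C8 of the alkene, with C9-C8 drawn double. S4 is drawn as a stereocentre with a defined configuration.

What sits at the two alkene carbons? C8 bears S4 and its one hydrogen. C9 bears the former H6 and the methyl group. Across the double bond, S4 and H6 stand cis, and S4 and the methyl group trans.

Both levels are run on one set of geometries, from B3LYP-D3(BJ)/def2-SVP; a reaction energy is the difference between the separate, relaxed molecules of the two sides; electronic energies in the gas phase are used throughout.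

This step's reaction energy reads -24.3 kcal/mol at B3LYP-D3(BJ)/def2-SVP and -29.1 kcal/mol at ωB97M-V/def2-TZVP; the shift is -4.8 kcal/mol.

In this class, with 289 steps counted, the shift has its median at -4.4 kcal/mol; -5.1 kcal/mol to -2.8 kcal/mol holds eight of ten; this step is among those counted and lies inside that span.

With a further step of this class in hand, take 4.4 kcal/mol off its reaction energy at B3LYP-D3(BJ)/def2-SVP to estimate the one at ωB97M-V/def2-TZVP; the margin is 1.6 kcal/mol, that span's farthest reach from its median; the margin tells how well the one level can stand in for the other in this class, not how accurate either is.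

This step by the rule: -24.3 kcal/mol less 4.4 kcal/mol comes to -28.7 kcal/mol; at ωB97M-V/def2-TZVP the calculation gives -29.1 kcal/mol; 0.4 kcal/mol apart, inside the margin.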